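What could the forecaster see, and what could it not? It had the structures and the bonds that change, and it had no computed number at all. The step as drawn is `C1C[N+:3]([O-:7])=[CH:2]C1.COC(=O)CC[C:5]#[CH:4]>>COC(=O)CC[C:5]1=[CH:4][C@H:2]2CCC[N:3]2[O:7]1`. As drawn, from left to right, this step is a 1,3-dipolar cycloaddition of a nitrone to an alkyne. Partner A is `[O-:7][N+:3]1=[CH:2]CCC1`, which bears C2, N3 and O7, and partner B is `[CH:4]#[C:5]CCC(=O)OC`, which bears C4 and C5.

What do the drawings give away? Partner A is a five-membered ring in which N3 carries O7 and a double bond to C2. N3 bears the positive formal charge and O7 the negative one. Partner B ends in a triple bond between C4 and C5, with C4 as the terminal carbon, and two methylene groups separate C5 from the ester group. Two bonds form, C2-C4 and O7-C5. C2-N3 drops to a single bond, and C4-C5 is drawn double in the product. The product holds a new five-membered ring fused to the old one.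

The forecaster reasoned that the ester group was too remote to act on the triple bond. The alkyne should then behave as a plain alkyl-substituted one, and the orbital match should be moderate. The forecaster inferred its figure for the barrier from that moderate match. The forecaster mistook C2 for the more nucleophilic end, which in a nitrone is the oxygen, and thought C4 the more accessible one, so it expected C2-C4 to be the more advanced bond. O7-C5 should trail it, with the longer distance of the two. The forecaster reasoned that the step was strongly exothermic, and that an early transition state with long forming bonds should go with it.

Now the calculation, and first its terms: unless the sentence names something else, read every energy as electronic energy with zero-point energy at ωB97M-V/def2-TZVP on geometries from B3LYP-D3(BJ)/def2-SVP in the gas phase and every barrier as measured from the separated molecules. What orbitals does each partner bring? Partner A offers the HOMO of partner A at -5.8 eV at B3LYP-D3(BJ)/def2-SVP and the LUMO of partner A at -0.4 eV at B3LYP-D3(BJ)/def2-SVP. Partner B offers the HOMO of partner B at -7.4 eV at B3LYP-D3(BJ)/def2-SVP and the LUMO of partner B at 0.1 eV at B3LYP-D3(BJ)/def2-SVP. Which pairing stands closest? The gap from the HOMO of partner B to the LUMO of partner A at B3LYP-D3(BJ)/def2-SVP, 7.0 eV, is larger than the gap from the HOMO of partner A to the LUMO of partner B at B3LYP-D3(BJ)/def2-SVP, 5.9 eV.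

What price do the partners pay to reach the saddle point? The electronic distortion energy of partner A at B3LYP-D3(BJ)/def2-SVP in the gas phase, 13.9 kcal/mol, is larger than that of partner B, 12.7 kcal/mol. Against that stands an electronic interaction energy of -22.6 kcal/mol between the two distorted partners at the transition state at B3LYP-D3(BJ)/def2-SVP in the gas phase.

How high, then, is the climb? A first figure is a 3.9 kcal/mol barrier at B3LYP-D3(BJ)/def2-SVP in the gas phase, in electronic energy, above the separated molecules. The figure to weigh is a 12.0 kcal/mol barrier at ωB97M-V/def2-TZVP//B3LYP-D3(BJ)/def2-SVP in the gas phase, in electronic energy with zero-point energy, above the separated molecules. The blind forecast of 15.0 kcal/mol for the barrier in electronic energy with zero-point energy above the separated molecules at ωB97M-V/def2-TZVP//B3LYP-D3(BJ)/def2-SVP in the gas phase was 3.0 kcal/mol too high.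

And what does the whole step release? The calculation ends at a reaction energy of -48.2 kcal/mol at ωB97M-V/def2-TZVP//B3LYP-D3(BJ)/def2-SVP in the gas phase, in electronic energy with zero-point energy, between the separate, relaxed molecules of the two sides.

Where do the two new bonds stand at the saddle point? The optimised structure has a C2-C4 distance of 2.13 Å at the transition state. The forecast of 2.22 Å for C2-C4 was 0.09 Å too long, which counts as a hit. The other new bond comes in with an O7-C5 distance of 2.16 Å. The forecast of 2.40 Å for O7-C5 was 0.24 Å too long. The path closes with a C2-C4 distance of 1.50 Å at the product end of the path and an O7-C5 distance of 1.36 Å.

A length alone leaves open how far a bond has come, and a second scale has to be brought in. The charges are IAO charges and the bond orders are of Wiberg's kind, in the IAO basis, at B3LYP-D3(BJ)/def2-SVP. The forming bonds show a bond order of 0.37 for C2-C4 at the transition state and a bond order of 0.29 for O7-C5. The remaining bonds of the list stand at a bond order of 1.35 for C2-N3, a bond order of 2.48 for C4-C5 and a bond order of 1.23 for O7-N3.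

Does the path pass through one stage or several? In the calculation, along the path the bonds change in one stage. How far along is the saddle point? C2-C4 stands at 36% of its change in bond order at the transition state, and O7-C5 stands at 27% of its change in bond order. The two forming bonds have made 32% of their change in bond order on average. The blind forecast that the transition state would be early holds: the saddle point is early.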